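`CO[C:9](=[O:7])[CH-:3][N+:1]#[C:2]c1ccc(C#N)cc1>>CO[c:9]1[o:7][c:2](-c2ccc(C#N)cc2)[n:1][cH:3]1`

`CO[C:9](=[O:7])[CH-:3][N+:1]#[C:2]c1ccc(F)cc1>>CO[c:9]1[o:7][c:2](-c2ccc(F)cc2)[n:1][cH:3]1`

One class holds both reactions shown: taken from left to right as drawn, either one is a ring closure of a C-acyl nitrile ylide to an oxazole.

What stays the same in the 4-cyanophenyl member and the 4-fluorophenyl member is the reacting core: a methoxy group on C9, a hydrogen on C3, and an aryl group on C2. The left-hand side of each reaction is an open chain. O7 is double-bonded to C9, C9 is joined to C3, C3 to N1, and N1 to C2 by a triple bond, with a formal negative charge on C3 and a formal positive charge on N1. The right-hand side is an oxazole, a neutral five-membered ring. The ring runs from O7 through C2, N1, C3 and C9 back to O7. The right-hand side has one bond that the left-hand side has not: C2-O7 forms and closes the ring. No bond breaks. As drawn, C9-O7 drops to a single bond, C3-C9 rises to a double bond, and C2-N1, triple on the left, is double on the right. Both formal charges are gone. The one group that is changed is the aryl group on C2, 4-cyanophenyl in the 4-cyanophenyl member and 4-fluorophenyl in the 4-fluorophenyl member, on both sides of each reaction. It sits on an atom whose bonds change. Within it, the cyano group or the fluorine atom stands further off, on the ring carbon para to the carbon bonded to C2.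

The level B3LYP-D3(BJ)/def2-SVP and electronic energy are common to the four reaction energies; the same structures, those optimised in the gas phase, are used in both media; a difference of 1.0 kcal/mol or less is too close to call; above that, the lower reaction energy is the more negative or less positive one; one definition serves both members: right-hand side less left-hand side, taken between the reactant and the product, each at its lowest located minimum.

In the gas phase, -25.0 kcal/mol is computed as the reaction energy of the 4-cyanophenyl member, -24.0 kcal/mol as that of the 4-fluorophenyl member; with a difference of 1.0 kcal/mol no lower member is named.

In a conductor-like polarizable continuum model of acetonitrile the 4-cyanophenyl member shows a reaction energy of -24.9 kcal/mol, the 4-fluorophenyl member one of -23.1 kcal/mol; the 4-cyanophenyl member's reaction energy is the lower of the two, by 1.8 kcal/mol.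

The difference, the 4-fluorophenyl member's reaction energy less the 4-cyanophenyl member's, is what a formal exchange would cost or give: the 4-fluorophenyl member's reaction forwards together with the 4-cyanophenyl member's backwards.

Between the gas phase and the conductor-like model of acetonitrile the shifts in reaction energy are +0.1 kcal/mol for the 4-cyanophenyl member, +0.9 kcal/mol for the 4-fluorophenyl member; with its sign, the difference is +1.0 kcal/mol before and +1.8 kcal/mol after the change, 0.8 kcal/mol apart.

Within the class (40 counted pairs from 41 reactions), one reaction energy shifts by 1.2 kcal/mol and a pair's difference by 0.6 kcal/mol (median sizes); in eight pairs out of ten the difference changes by 0.8 kcal/mol at most; a lower member is named in the gas phase in 29 pairs; in the conductor-like model of acetonitrile that member stays lower in 26, gives way in none, and the call is too close in 3; this pair was itself counted for the class.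

Looking ahead to the next pair of this class, the difference in the gas phase serves as the estimate in the conductor-like model of acetonitrile, to within 0.8 kcal/mol eight times out of ten; in 26 of the 29 ranked pairs the lower member stays the same; for a single reaction energy the median shift is 1.2 kcal/mol: at least twice a difference's 0.6 kcal/mol; the accuracy of the continuum model is not what these counts test.

In this pair the difference changes by 0.8 kcal/mol, within the rule's 0.8 kcal/mol; no ranking can be given in the gas phase; in the conductor-like model of acetonitrile the 4-cyanophenyl member is the lower.

How often such an estimate holds was counted on some computed cases of the class; for further cases it may hold less often.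

On the same geometries the more reliable ωB97M-V/def2-TZVP gives gas-phase reaction energies of -32.5 kcal/mol for the 4-cyanophenyl member and -30.7 kcal/mol for the 4-fluorophenyl member.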